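In `C[C:1](Cl)=[C:9]=O.CC[C:5](C)=[C:8]=O>>CC[C@:5]1(C)[C:9](=O)[C@@:1](C)(Cl)[C:8]1=O`, the bonds to be made are C1-C8 and C9-C5: C1-C8 forms, C9-C5 forms, C1-C9 drops to a single bond, and C5-C8 drops to a single bond. The step drawn here, read from left to right, is a [2+2] cycloaddition of two ketenes to a cyclobutane-1,3-dione. The left side holds two different ketenes. In the first, `C[C:1](Cl)=[C:9]=O`, C1 bears a methyl group and a chlorine atom and is doubly bonded to C9, and C9 is doubly bonded to oxygen. In the second, `CC[C:5](C)=[C:8]=O`, C5 bears a methyl group and an ethyl group and is doubly bonded to C8, and C8 is doubly bonded to oxygen. Each new bond joins the substituted end of one ketene to the carbonyl carbon of the other. The right side is one molecule, `CC[C@:5]1(C)[C:9](=O)[C@@:1](C)(Cl)[C:8]1=O`, and its ring has four members, all of them carbon. Going round that ring, one meets C1, C8, C5 and C9. The ring carbons C8 and C9 are carbonyl carbons, and they alternate with C1 and C5. Both C1 and C5 are drawn as stereocentres, each with a specified configuration. By reaction energy is meant the difference between the separate, relaxed molecules of the two sides; one set of geometries, optimised at B3LYP-D3(BJ)/def2-SVP, serves both levels; all energies are electronic energies in the gas phase. This step's reaction energy reads -37.3 kcal/mol at B3LYP-D3(BJ)/def2-SVP and -29.9 kcal/mol at B3LYP-D3(BJ)/def2-TZVP: the reaction energy shifts by +7.4 kcal/mol. For this class (52 counted steps), the median shift is +6.9 kcal/mol, with eight of ten between +6.0 kcal/mol and +8.0 kcal/mol; not among those counted, this step lies inside that span. For a further step in this class, its reaction energy at B3LYP-D3(BJ)/def2-SVP plus 6.9 kcal/mol stands for the one at B3LYP-D3(BJ)/def2-TZVP; the margin is 1.1 kcal/mol, that span's farthest reach from its median; that margin is on the change of level alone. On this step: -37.3 kcal/mol plus 6.9 kcal/mol gives -30.4 kcal/mol, where B3LYP-D3(BJ)/def2-TZVP gives -29.9 kcal/mol; 0.5 kcal/mol apart, inside the margin. B3LYP-D3(BJ)/def2-TZVP puts this step's reaction energy too high: on the same geometries ωB97M-V/def2-TZVP gives -37.4 kcal/mol.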